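The bonds to be made and broken here can be read straight off the drawing: `[OH+]=C([CH:1]=[CH2:3])/[CH:2]=[CH:6]/c1ccc(C(F)(F)F)cc1>>OC1=[CH:2][C@H:6](c2ccc(C(F)(F)F)cc2)[CH2:3][CH+:1]1`. Which bond is new? C3-C6 forms. Which bonds are lost? None outright, but four change: C3-C1 drops to a single bond, C2-C6 drops to a single bond, the carbon-oxygen bond drops to a single bond, and the bond from the oxygen-bearing carbon to C2 rises to a double bond.

Now walk through the reactant, `[CH2:3]=[CH:1]C(=[OH+])/[CH:2]=[CH:6]/c1ccc(C(F)(F)F)cc1`. A central carbon carries the oxygen, and the drawn positive charge stands on that oxygen, which also bears a hydrogen. Two alkene arms leave the central carbon. One arm is C1 and C3, with C3 as a methylene end. The other arm is C2 and C6, and C6 bears a phenyl ring with the trifluoromethyl group para to the point of attachment. So the outer ends of the arms are C3 and C6, and those are the atoms that meet.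

What do you get when they meet? Look at the product, `OC1=[CH:2][C@H:6](c2ccc(C(F)(F)F)cc2)[CH2:3][CH+:1]1`. Count round the ring: the central carbon, C1, C3, C6, C2, and back to the central carbon. You have a five-membered carbocycle. Where has the charge gone? As drawn, the positive charge stands on C1, and the oxygen is a neutral hydroxyl group on the central carbon, which has a double bond to C2. C3 is a ring methylene, and C6 is a ring carbon holding its hydrogen and the aryl group, drawn with one defined configuration. The aryl ring and its trifluoromethyl group take part in none of the bond changes. One cation goes in and one cation comes out, with no atom gained or lost: you are looking at a ring closure within a single molecule.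

How high is the pass between these two structures?

No structure was relaxed in a solvent: each number there rests on single points at the gas-phase geometries and is set against the gas phase; energies are electronic, at B3LYP-D3(BJ)/def2-SVP, the barrier counted from the minimum at the reactant end of the path; 0.5 kcal/mol or less counts as about the same. The calculation gives this ring closure a barrier of 24.1 kcal/mol in the gas phase. In acetonitrile the conductor-like model lowers the barrier by 3.6 kcal/mol and SMD lowers it by 4.7 kcal/mol. In toluene the conductor-like model lowers the barrier by 2.0 kcal/mol and SMD lowers it by 2.5 kcal/mol. Of the two solvents in the conductor-like model, acetonitrile gives the lower barrier, by 1.6 kcal/mol. By charge is meant the IAO charge. The labelled atoms are the alkene carbons C1, C2, C3 and C6 as drawn: C3-C6 forms between the arm ends, and C3-C1 and C2-C6 drop to single bonds. The labelled atoms bear 0.13 e less charge, whatever its sign, at the transition state than at the reactant end of the path. In every 100 steps computed alike whose labelled atoms bear over 0.10 e less charge, signs aside, at the transition state, acetonitrile in the conductor-like model lowers the barrier in 31, raises it in 33 and leaves it about the same in 36: this step belongs to the 31 with the lower barrier; in SMD acetonitrile lowers this step's barrier.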